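`C[Si](C)(C)/[CH:3]=[CH:8]/[CH2:9][SiH:2](C)C>>C[Si](C)(C)[C@H:3]([SiH:2](C)C)[CH:8]=[CH2:9]`

`CC(C)(C)/[CH:3]=[CH:8]/[CH2:9][SiH:2](C)C>>CC(C)(C)[C@H:3]([SiH:2](C)C)[CH:8]=[CH2:9]`

The two reactions drawn here belong to one class: read from left to right, each is a 1,3-silyl shift of an allylsilane.

The single change between the two structures is the group on C3: the trimethylsilyl member bears a trimethylsilyl group at that atom, the tert-butyl member a tert-butyl group. Everything else in the two reactants is drawn alike. Each contains a three-carbon chain of C3, C8 and C9, with a double bond between C3 and C8 and a methylene at C9. C9 carries the silicon atom Si2, which holds two methyl groups and one hydrogen. In both members the same bonds change. The Si2-C9 bond breaks and the Si2-C3 bond forms, so Si2 passes from one end of the chain to the other. C8-C3 drops to a single bond, and C9-C8 rises to a double bond. The varied group is attached directly to C3, the atom at which the new bond to silicon forms, and it stays attached there from reactant to product. Each product has a terminal vinyl group, made up of C8 and C9, joined to C3. In each product C3 bears four different substituents: hydrogen, the dimethylsilyl group, the vinyl group and the varied group.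

Each structure is the one optimised in the gas phase, with the solvent model added by a single-point calculation; both members' barriers are counted from the reactant at its lowest located minimum; no lower barrier is named where the two lie within 1.0 kcal/mol; the barriers are given in electronic energy, all of them at B3LYP-D3(BJ)/def2-SVP. The trimethylsilyl member comes to a barrier of 48.4 kcal/mol in the gas phase, the tert-butyl member to one of 52.1 kcal/mol; the gap is 3.7 kcal/mol, and the lower barrier is the trimethylsilyl member's. In a conductor-like polarizable continuum model of acetonitrile the calculation gives 47.9 kcal/mol for the trimethylsilyl member and 51.6 kcal/mol for the tert-butyl member, a gap of 3.7 kcal/mol with the trimethylsilyl member as the lower. The trimethylsilyl member's barrier moves by -0.5 kcal/mol from the gas phase to the conductor-like model of acetonitrile, the tert-butyl member's by -0.5 kcal/mol: taken as the tert-butyl member's barrier less the trimethylsilyl member's, the gap is +3.7 kcal/mol before the change and after, the same to the tenth. Across 245 counted pairs of 186 reactions in this class, by size, the median move is 1.1 kcal/mol for a barrier and 0.3 kcal/mol for a gap, and eight gaps of ten move by 0.9 kcal/mol or less; of the 158 pairs whose gap is called in the gas phase, the order in the conductor-like model of acetonitrile is the same in 152, the reverse in none and too close to call in 6; this pair is one of those counted. As for a further pair of this class, take the gap in the gas phase as the estimate of the gap in the conductor-like model of acetonitrile, usually to within 0.9 kcal/mol; the barriers themselves move at least twice as far: 1.1 kcal/mol in the median against 0.3 kcal/mol; what is counted is what the change of medium does to a pair's gap, not the error of the continuum model. With 0.0 kcal/mol, the move of this pair's gap lies within the allowance of 0.9 kcal/mol; and the order stands: the lower barrier is the trimethylsilyl member's in the gas phase and in the conductor-like model of acetonitrile.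

How often such an estimate holds was counted on some computed cases of the class; for further cases it may hold less often.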